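`Fc1ccccc1[S@@:5]([S:8][CH3:7])=[O:9]`

The question is which bonds change in the step drawn here and what the calculation gives for its barrier. S5 carries the doubly bonded oxygen O9, the sulfur S8 and a benzene ring with a fluorine on the carbon next to the one bonded to S5. S8 carries the methyl carbon C7, and H7 is one of the three hydrogens on C7. S5 is drawn as a stereocentre. The reaction is `Fc1ccccc1[S@@:5]([S:8][CH3:7])=[O:9]>>[CH2:7]=[S:8].Fc1ccccc1[S:5][OH:9]`. The step drawn here, read from left to right, is a syn elimination of a thiosulfinate over five centres, giving a thiocarbonyl compound and a sulfenic acid. The reactant is a methyl thiosulfinate bearing the ortho-fluorophenyl group. The products are thioformaldehyde and the ortho-fluorophenyl sulfenic acid. H7 passes from C7 to O9: the H7-C7 bond breaks and the H7-O9 bond forms. The S8-S5 bond breaks, which separates the two products. C7-S8 rises to a double bond, and C7 ends as a methylene carbon. O9 ends as a hydroxyl oxygen singly bonded to S5, which keeps the ring as its second partner.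

Barriers are heights above the reactant at its lowest located minimum; barriers are told in electronic energy, at B3LYP-D3(BJ)/def2-SVP; the structures are the gas-phase ones throughout, and a solvent model is laid on them in single-point calculations. From a conductor-like polarizable continuum model of acetonitrile to the SMD (solvation model based on density) continuum model of acetonitrile this step's barrier goes from 19.1 kcal/mol to 18.7 kcal/mol: a change of -0.4 kcal/mol. Among the steps counted for the class, 89 in all, the shifts centre on a median of -0.5 kcal/mol, with eight of ten inside -0.7 kcal/mol to -0.3 kcal/mol; this step, itself counted, lies within that span. With a further step of the class in view, its barrier in the conductor-like model of acetonitrile less 0.5 kcal/mol stands for the one in the SMD model of acetonitrile; the margin that goes with the estimate is 0.2 kcal/mol (so far does the span reach from its median); the margin takes up the spread of the shift: how near a continuum model comes to a real solvent is another matter. Taking this step as the case, 19.1 kcal/mol less 0.5 kcal/mol is 18.6 kcal/mol; in the SMD model of acetonitrile the calculation finds 18.7 kcal/mol, and that leaves 0.1 kcal/mol, inside the margin; had nothing been taken off, 0.4 kcal/mol would lie between the two. Oxidised sulfur needs a larger basis than def2-SVP. On the same geometries the more reliable ωB97M-V/def2-TZVP puts this step's gas-phase barrier 11.4 kcal/mol higher than B3LYP-D3(BJ)/def2-SVP does.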